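`C[c:7]1[n:3][n:2][n:5](-c2c(F)c(F)c(F)c(F)c2F)[n:9]1`

C7-N3 and N5-N2 are the bonds to track in `C[c:7]1[n:3][n:2][n:5](-c2c(F)c(F)c(F)c(F)c2F)[n:9]1>>C[C:7]#[N+:9][N-:5]c1c(F)c(F)c(F)c(F)c1F.[N:3]#[N:2]`. The step drawn here, read from left to right, is a loss of dinitrogen from a 2-substituted tetrazole to a nitrile imine.

The left side is one molecule, built on a ring of five atoms: four nitrogens and one carbon. In sequence round the ring the atoms are C7, N3, N2, N5 and N9, and N9 closes back onto C7. C7 carries a methyl group. N5 carries a pentafluorophenyl group, joined through one carbon of that six-membered ring, with fluorine on each of the other five carbons. N3, N2 and N9 carry no substituent, and the molecule is drawn with no formal charges.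

The right side has two molecules. One is dinitrogen, made of N3 and N2 alone, with N2-N3 drawn as a triple bond. The other is an open chain of C7, N9 and N5, with C7-N9 drawn as a triple bond and N9 singly bonded to N5. Its formal charges are plus on N9 and minus on N5, and the molecule is neutral overall.

C7-N3 breaks: C7 belongs to the chain on the right, N3 to dinitrogen. N5-N2 breaks too, with N5 in the chain and N2 in dinitrogen. These two breaks open the ring at two places and release N3 and N2 as a separate molecule. No pair of atoms unbonded on the left is bonded on the right. C7 has the methyl carbon and N9 as its neighbours on the right; N5 has N9 and the aryl carbon.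

The comparison is of electronic energies in the gas phase; each reaction energy is taken between the separate, relaxed molecules of the two sides; one set of geometries, optimised at B3LYP-D3(BJ)/def2-SVP, serves both levels. At B3LYP-D3(BJ)/def2-SVP this step's reaction energy is 14.2 kcal/mol; at B3LYP-D3(BJ)/def2-TZVP it is 8.1 kcal/mol; that is a shift of -6.1 kcal/mol. In this class, with 274 steps counted, the median shift is -7.1 kcal/mol and eight of ten fall between -7.6 kcal/mol and -6.4 kcal/mol; this step is among those counted and lies over that span. As to a further step of the class, the reaction energy at B3LYP-D3(BJ)/def2-TZVP is estimated as the one at B3LYP-D3(BJ)/def2-SVP less 7.1 kcal/mol, usually to within 0.7 kcal/mol, that span's farthest reach from its median; it is the shift's spread that the margin measures: how near either level comes to the true value is another matter. This step by the rule: 14.2 kcal/mol less 7.1 kcal/mol comes to 7.1 kcal/mol; the calculation at B3LYP-D3(BJ)/def2-TZVP has 8.1 kcal/mol, 1.0 kcal/mol away, outside the margin.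

How often such an estimate holds was counted on some computed cases of the class; for further cases it may hold less often.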